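Which bonds are made and broken in the step `c1cc([CH:4]=[CH2:10])cs1.Fc1c(F)c(F)c([C:2](=[O:8])[O:9][OH:5])c(F)c1F>>c1cc([C@@H:4]2[CH2:10][O:5]2)cs1.Fc1c(F)c(F)c([C:2]([OH:8])=[O:9])c(F)c1F`, and what are the molecules on its two sides?

The step drawn here, read from left to right, is an epoxidation of an alkene by a peracid (the Prilezhaev reaction).

The bonds C10-O5, C4-O5 and H5-O8 form, and the bonds O5-O9 and O5-H5 break. The alkene `[CH2:10]=[CH:4]c1ccsc1` is a vinylthiophene: a five-membered ring of four carbons and one sulfur, with a vinyl group on a ring carbon that has one ring carbon between it and the sulfur on the short way round. C4 is the vinyl carbon bonded to the ring and bears one hydrogen; C10 is the methylene end. The peracid `[O:8]=[C:2]([O:9][OH:5])c1c(F)c(F)c(F)c(F)c1F` has a benzene ring with five fluorine atoms, and its sixth ring carbon bears C2. C2 carries the doubly bonded O8 and the singly bonded O9; O9 is joined to O5, and O5 to H5. O5 leaves O9 and passes to the two alkene carbons, while H5 leaves O5 and passes to O8. C10-C4 drops to a single bond. O9-C2 rises to a double bond, and C2-O8 drops to a single bond. The product `c1cc([C@@H:4]2[CH2:10][O:5]2)cs1` is an epoxide, a three-membered ring of two carbons and one oxygen. Its ring atoms are C4, C10 and O5: C4 bears the thiophene ring and one hydrogen, and C10 bears two hydrogens. C4 carries four different groups and is drawn as a stereocentre with one configuration. The other product, `[O:9]=[C:2]([OH:8])c1c(F)c(F)c(F)c(F)c1F`, is pentafluorobenzoic acid, in which C2 carries the doubly bonded O9 and the O8 that bears H5.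

Only the level of the energy changes: the geometries are those of B3LYP-D3(BJ)/def2-SVP; all energies are electronic energies in the gas phase; by reaction energy is meant the difference between the separate, relaxed molecules of the two sides. At B3LYP-D3(BJ)/def2-SVP this step's reaction energy is -46.5 kcal/mol; at ωB97M-V/def2-TZVP it is -49.1 kcal/mol; the shift is -2.6 kcal/mol. For this class (503 counted steps), the shift has its median at -2.0 kcal/mol; -2.8 kcal/mol to -1.4 kcal/mol holds eight of ten; this step, one of those counted, lies inside that span. For a further step of this class, the reaction energy at ωB97M-V/def2-TZVP is estimated as the one at B3LYP-D3(BJ)/def2-SVP less 2.0 kcal/mol, allowing 0.8 kcal/mol (how far the span above reaches from its median); the margin tells how well the one level can stand in for the other in this class, not how accurate either is. Applied to this step, the rule turns -46.5 kcal/mol into -48.5 kcal/mol (less 2.0 kcal/mol); the value computed at ωB97M-V/def2-TZVP is -49.1 kcal/mol, 0.6 kcal/mol away, inside the margin.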